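Let us read this one straight off the drawing, class. The reactant is `C[N:1](O[CH:6]=[O:9])[C:3](N)=O`. N1 carries three things: a methyl group, an oxygen atom, and the carbonyl carbon C3, which also holds an amino group. The oxygen on N1 leads on to C6, a formyl carbon with one hydrogen and a double bond to O9. The product is `C[N:1]1O[CH:6]1[O:9][C:3](N)=O`. What is new in it? N1, the linking oxygen and C6 now make a ring of three atoms, and C3 with its amino group and its carbonyl oxygen hangs on O9.

So you can list the changes yourself. N1-C6 forms. C3-O9 forms. N1-C3 breaks. C6-O9, drawn double in the reactant, drops to a single bond. The reacting atoms N1, C6, O9 and C3 form a ring of four atoms at the transition state.

Three questions stay open. Do these bonds change at once or in some sequence? Where on the path does the transition state lie? And how high is the barrier?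

Two conventions, then we walk. On the bonds: by bond order is meant the Wiberg bond order in the IAO basis, by charge the IAO charge. On the energies: unless something else is named, an energy here is an electronic energy at B3LYP-D3(BJ)/def2-SVP in the gas phase, and a barrier is counted from the minimum at the reactant end of the path.

Start at the reactant end and look at the distance from N1 to C6, at the gap between C3 and O9, and at the bond that still ties C3 to N1. There, 1% into the stretch of the path in which the bonds change, the electronic energy at B3LYP-D3(BJ)/def2-SVP in the gas phase stands at 21.2 kcal/mol above the minimum at the reactant end of the path; N1-C6 is 2.02 Å long (bond order 0.12), C3-O9 is 2.98 Å long (0.00), N1-C3 is 1.42 Å long (0.99).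

Now for the sequence. According to the calculation, along the path N1-C6 changes before C3-O9. And how does the closing ring bond stand against the bond that must go? Here along the path N1-C6 changes before N1-C3. As for the shape of the whole route, the path runs in two stages through a single transition state, with no minimum between them.

Where is the top? In the computed path, the transition state lies at 77% of the stretch of the path in which the bonds change. Ask yourself what the four reacting atoms look like at that spot, with C3 on its way from one neighbour to the other: 77% into the stretch of the path in which the bonds change, the electronic energy at B3LYP-D3(BJ)/def2-SVP in the gas phase stands at 63.0 kcal/mol above the minimum at the reactant end of the path; N1-C6 is 1.43 Å long (bond order 0.88), C3-O9 is 1.86 Å long (0.39), N1-C3 is 1.88 Å long (0.41). In terms of bond progress, judged by how far the bond changes have come, the transition state is late.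

How high is that? The path's own summit amounts to a barrier of 63.0 kcal/mol in electronic energy above the minimum at the reactant end of the path at B3LYP-D3(BJ)/def2-SVP in the gas phase. A single-point energy on the same geometries yields a barrier of 61.3 kcal/mol in electronic energy above the minimum at the reactant end of the path at ωB97M-V/def2-TZVP//B3LYP-D3(BJ)/def2-SVP in the gas phase.

Finally, go to the product end and check the same three contacts again, the ring bond at N1, the new link from O9 to C3, and the old one from N1 to C3: 99% into the stretch of the path in which the bonds change, the electronic energy at B3LYP-D3(BJ)/def2-SVP in the gas phase stands at 46.2 kcal/mol above the minimum at the reactant end of the path; N1-C6 is 1.39 Å long (bond order 0.98), C3-O9 is 1.48 Å long (0.81), N1-C3 is 2.19 Å long (0.08).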